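Put yourself where the forecaster stood. What could it see? It had the structures, the bonds that change and the question being asked. What could it not see? It had no number from any calculation. You get the same view now, so read the step as drawn: `C1CC=C[C@H](C1)c1c(O)[c:7]([O:6][C:4](C)([CH:2]=[CH2:11])C)[cH:5][c:10](C(C)(C)C)[cH:8]1>>[C:10]1(=[CH:8]C(=C([C:7]([C@H:5]1[CH2:11][CH:2]=[C:4](C)C)=[O:6])O)[C@H]1CCCC=C1)C(C)(C)C`

The step is a Claisen shift of an allyl aryl ether.

Now read the reactant with me. O6 links the ring carbon C7 to C4, and C4 carries two methyl groups and the vinyl carbons C2 and C11. C5 is a ring carbon between C7 and C10, and C10 bears the tert-butyl group. In the product C11-C5 forms and C4-O6 breaks. O6-C7 rises to a double bond, C2-C4 rises to a double bond, and C11-C2 becomes single.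

How high should the barrier be? The forecaster reasoned that losing the aromatic character of the ring would push the barrier up. It reasoned that the two methyl groups on C4 would weaken the carbon-oxygen bond. It thought they would also stabilise the partial positive charge developing at C4. Those effects should bring the barrier down. The tert-butyl group on C10 should resist the incoming C11 and work the other way.

What about the two bonds at the saddle point? The forecaster reasoned that the tertiary centre at C4 would let C4-O6 stretch a good deal. It reasoned that the group on C10 would discourage close approach and leave C11-C5 long.

Now for the numbers. Energies are gas-phase electronic energy, measured from the minimum at the start of the path. OrbMol v2 (a neural network potential) yielded both energies and geometries.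

So how high does the barrier lie? The computation returns a 31.0 kcal/mol barrier. The blind forecast of 31.0 kcal/mol for the barrier came out right to the printed digit. The barrier is that of one starting conformer.

And the product? Next comes a reaction energy of 5.8 kcal/mol, between the path's two minima.

What does the saddle point look like? GFN2-xTB gave the bond orders, of Wiberg's kind. Around the ring you find C7-C5 with a bond order of 1.21 at the saddle point, C5-C10 with a bond order of 1.26 and C10-C8 with a bond order of 1.53. Outside the ring, the chain of atoms has C2-C4 with a bond order of 1.40 and C11-C2 with a bond order of 1.50. The oxygen's link to the ring shows O6-C7 with a bond order of 1.41. The two bonds that form and break carry C11-C5 with a bond order of 0.31 and C4-O6 with a bond order of 0.26.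

Which distances go with those bond orders? Take the bond that breaks, with a C4-O6 length of 1.46 Å at the path's start and C4-O6 at 2.15 Å in the transition structure. The forecast of 2.25 Å for C4-O6 lay 0.10 Å too long.

Then take the bond that forms, with C11-C5 at 1.57 Å at the path's end and C11-C5 at 2.21 Å in the transition structure. The forecast of 2.45 Å for C11-C5 came out 0.24 Å too long. The potential mimics ωB97M-V/def2-TZVPD. The energy of the saddle point was lowered by three tenths of a kcal/mol, to agree with DFT on similar steps.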